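The reactant `[CH2:4]=[CH:1][N:9](C)[N:2](C)[NH2:6]` is a chain of three nitrogen atoms. N9 carries a methyl group and the vinyl group made of C1 and C4, with C4 as the terminal methylene carbon. N2, in the middle of the chain, carries a second methyl group. N6 is the terminal amino nitrogen, and H6 is one of its hydrogens. With labels the step is written `C[N:9]([CH:1]=[CH2:4])[N:2](C)[NH2:6]>>[H]/[N:6]=[N:2]\C.C/[N:9]=[CH:1]\[CH3:4]`. Read off the drawings, the bond C4-H6 forms, while N6-H6 breaks and N2-N9 breaks. N2-N6 rises to a double bond, N9-C1 rises to a double bond, and C1-C4 drops to a single bond. The chain is thereby cut into the two fragments `[H]/[N:6]=[N:2]\C` and `[CH3:4]/[CH:1]=[N:9]\C`. At the transition state the reacting atoms form a ring of six atoms: H6, N6, N2, N9, C1 and C4.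

What would one anticipate from these drawings alone? The forecaster pictured a closed loop of electron pairs running round the six atoms. It reasoned that the nitrogen-nitrogen single bond between two methylated nitrogens is weak. The bonds that form were thought to be strong, so the forecaster expected a barrier below that of the all-carbon analogue. For the migrating hydrogen, the forecaster reasoned that its bond to nitrogen would already be stretching while its bond to carbon was only forming, so that N6-H6 should change before C4-H6. The forecaster judged that the transition state would be central. It also expected the whole change to run as a single stage with no intermediate.

Two conventions are needed for the computed path: what follows is electronic energy at B3LYP-D3(BJ)/def2-SVP in the gas phase wherever nothing else is named, with each barrier counted from the minimum at the reactant end of the path, and bond orders are Wiberg bond orders in the IAO basis. At the reactant end of the stretch the things to look at are the distance from H6 to the methylene carbon and the length of the central nitrogen-nitrogen link: 1% into the stretch of the path in which the bonds change, the electronic energy at B3LYP-D3(BJ)/def2-SVP in the gas phase stands at 13.3 kcal/mol above the minimum at the reactant end of the path; C4-H6 is 2.51 Å long (bond order 0.01), N6-H6 is 1.02 Å long (0.90), N2-N9 is 1.57 Å long (0.86).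

From here the eye should stay on three quantities: the separation of N2 and N9, the position of H6 between its two partners, and the energy. Regarding the sequence of the heavy-atom cleavage and the hydrogen transfer, along the path N2-N9 changes before N6-H6, and along the path C4-H6 lags behind N2-N9. For the two bonds to hydrogen themselves, the blind forecast that N6-H6 would change before C4-H6 along the path does not hold: along the path N6-H6 and C4-H6 change together.

Where does the top of the path lie? In the calculation, the transition state comes at 72% of the stretch of the path in which the bonds change. The blind forecast that the transition state would be central holds: judged by how far the bond changes have come, the transition state is central. The height reached there is a 32.2 kcal/mol barrier in electronic energy above the minimum at the reactant end of the path at B3LYP-D3(BJ)/def2-SVP in the gas phase; a single-point evaluation on the same geometries yields a 39.6 kcal/mol barrier in electronic energy above the minimum at the reactant end of the path at ωB97M-V/def2-TZVP//B3LYP-D3(BJ)/def2-SVP in the gas phase. Against the path's own value, the blind forecast of 28.0 kcal/mol for the barrier in electronic energy above the minimum at the reactant end of the path at B3LYP-D3(BJ)/def2-SVP in the gas phase came out 4.2 kcal/mol too low.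

There remains the question of whether any pause separates the bond changes. The blind forecast that the path would run in one stage holds: along the path the bonds change in one stage.

At the product end the matter of interest is where H6 has come to rest and how distant the two fragments are from each other: 99% into the stretch of the path in which the bonds change, the electronic energy at B3LYP-D3(BJ)/def2-SVP in the gas phase stands at 9.0 kcal/mol above the minimum at the reactant end of the path; C4-H6 is 1.10 Å long (bond order 0.86), N6-H6 is 1.88 Å long (0.06), N2-N9 is 2.64 Å long (0.02).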